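`O=[C:1]([N:8]=[N+:6]=[N-:7])[C:9]1(C2OCCO2)CCC1>>[N:7]#[N:6].O=[C:1]=[N:8][C:9]1(C2OCCO2)CCC1`

`COC(=O)C[C:9]1([C:1](=O)[N:8]=[N+:6]=[N-:7])CCC1>>COC(=O)C[C:9]1([N:8]=[C:1]=O)CCC1.[N:6]#[N:7]`

The pair shown is made of two reactions of a single class: from left to right as drawn, a Curtius rearrangement each time.

The single change between the two structures is the group on C9: a 1,3-dioxolan-2-yl ring in the 1,3-dioxolan-2-yl member, a (methoxycarbonyl)methyl chain in the (methoxycarbonyl)methyl member. On the left-hand side of each reaction stands one molecule, an acyl azide: C9 is a carbon of a cyclobutane ring and is bonded to the carbonyl carbon C1, and C1 carries the azide chain N8, N6, N7 through N8. On the right-hand side stand two molecules, an isocyanate and dinitrogen, the latter made of N6 and N7. The bond C9-N8 is new on the right-hand side, and two bonds of the left-hand side are gone, C9-C1 and N8-N6. C1-N8, drawn single on the left, is drawn double on the right, and N6-N7, drawn double on the left, is drawn triple on the right. In each member the changed group is bonded directly to C9, an atom whose bonds change, on both sides. In the 1,3-dioxolan-2-yl member the attached atom is the ring carbon that bears both oxygens; in the (methoxycarbonyl)methyl member it is the methylene carbon, with the ester group one atom beyond.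

Neither the kind of energy nor the level changes: each number is an electronic reaction energy at B3LYP-D3(BJ)/def2-SVP; lower means more negative or less positive, and a lower member is named only where the two differ by more than 1.0 kcal/mol; one definition serves both members: right-hand side less left-hand side, taken between the separate, relaxed molecules of the two sides; structures are not part of the comparison: reactants and products are the gas-phase ones in both media.

For the reaction energy in the gas phase the calculation returns -48.7 kcal/mol for the 1,3-dioxolan-2-yl member and -45.7 kcal/mol for the (methoxycarbonyl)methyl member; the two differ by 3.0 kcal/mol, with the 1,3-dioxolan-2-yl member the lower.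

In a conductor-like polarizable continuum model of acetonitrile the 1,3-dioxolan-2-yl member shows a reaction energy of -47.3 kcal/mol, the (methoxycarbonyl)methyl member one of -44.5 kcal/mol: the 1,3-dioxolan-2-yl member is lower in reaction energy by 2.8 kcal/mol.

The difference, the (methoxycarbonyl)methyl member's reaction energy less the 1,3-dioxolan-2-yl member's, is what a formal exchange would cost or give: the (methoxycarbonyl)methyl member's reaction forwards together with the 1,3-dioxolan-2-yl member's backwards.

From the gas phase to the conductor-like model of acetonitrile, +1.4 kcal/mol is the shift of the 1,3-dioxolan-2-yl member's reaction energy and +1.2 kcal/mol that of the (methoxycarbonyl)methyl member's: the difference goes from +3.0 kcal/mol to +2.8 kcal/mol, a change of 0.2 kcal/mol.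

In this class, where 297 pairs of 203 reactions are counted, a pair's difference changes by a median of 0.4 kcal/mol, against 0.6 kcal/mol for a reaction energy alone, both as sizes; in eight pairs out of ten the change is 0.9 kcal/mol or less; ranking is possible in the gas phase for 148 pairs: in the conductor-like model of acetonitrile the ranking comes out the same in 124, opposite in none, too close to call in 24; that count includes this pair.

Looking ahead to the next pair of this class, estimate the difference in the conductor-like model of acetonitrile by the one in the gas phase; eight times out of ten the two lie within 0.9 kcal/mol; of the 148 ranked pairs the ranking survives in 124; the 0.4 kcal/mol of a difference compares with 0.6 kcal/mol for a reaction energy on its own: larger, though not double; the accuracy of the continuum model is not what these counts test.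

Held against that rule, this pair's difference changes by 0.2 kcal/mol, within the rule's 0.9 kcal/mol; and the 1,3-dioxolan-2-yl member keeps the lower reaction energy from the gas phase to the conductor-like model of acetonitrile.

How often such an estimate holds was counted on some computed cases of the class; for further cases it may hold less often.

The gas-phase reaction energies are better taken from ωB97M-V/def2-TZVP, which on the same geometries gives -58.1 kcal/mol for the 1,3-dioxolan-2-yl member and -54.3 kcal/mol for the (methoxycarbonyl)methyl member.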